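I begin at the reactant end of the path, with the reaction as drawn: `c1cc([C:5]#[N+:8][N-:1][CH:6]=[CH2:4])ccn1>>c1cc([C:5]2=[N:8][N:1]=[CH:6][CH2:4]2)ccn1`.

I read the left side atom by atom. A pyridine ring carries C5, at the ring carbon opposite the ring nitrogen. C5 is triple-bonded to N8, and N8 bears the positive formal charge. N8 is joined to N1, and N1 bears the negative one. N1 holds C6. C6 is double-bonded to C4, a methylene end. C5 and C4 are the two ends of this chain, so a new bond between them closes a ring.

As drawn, from left to right, this step is a 1,5-electrocyclisation of an N-vinyl nitrile imine.

Now the right side. A five-membered ring stands there, with the pyridine ring as its only substituent. Both formal charges are gone. No hydrogen moves: C6 carries one on both sides, and C4 carries two in the product and in the reactant alike.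

I go through the bonds one at a time. One bond forms, and C5-C4 is that new bond. C6-C4 drops to a single bond. N1-C6 rises to a double bond. C5-N8 is drawn triple on the left side and double on the right. N1-N8 is drawn single on both sides.

I settle my terms now. The bond orders are of Wiberg's kind, in the IAO basis. Barriers are counted from the minimum at the reactant end of the path; unless something else is named they are given in electronic energy, in the gas phase, at B3LYP-D3(BJ)/def2-SVP. Along the path the bonds change in one stage.

I take C5-C4 as the bond to watch, and I look at the gap between C5 and C4. 2% into the stretch of the path in which the bonds change, the electronic energy at B3LYP-D3(BJ)/def2-SVP in the gas phase stands at 13.4 kcal/mol above the minimum at the reactant end of the path; C5-C4 is 2.70 Å long (bond order 0.12).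

Next I want the top of the path. Where does the transition state lie? The transition state comes at 32% of the stretch of the path in which the bonds change.

How high is that point? In the calculation the climb comes out as an 18.5 kcal/mol barrier in electronic energy above the minimum at the reactant end of the path at B3LYP-D3(BJ)/def2-SVP in the gas phase. Beside it stands a 14.2 kcal/mol barrier in electronic energy above the minimum at the reactant end of the path at ωB97M-V/def2-TZVP//B3LYP-D3(BJ)/def2-SVP in the gas phase.

How far has the bond change come at the transition state? Judged by how far the bond change has come at the transition state, 28% (under 40% early, over 60% late), the transition state is early; the per cent of the stretch says where it lies on the way, which is another measure.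

I stay with the new bond. At what point does C5-C4 get halfway through its change? C5-C4 reaches half of its change at 48% of the stretch of the path in which the bonds change.

I turn to C5 and C4 once more, at the close of the stretch. 98% into the stretch of the path in which the bonds change, the electronic energy at B3LYP-D3(BJ)/def2-SVP in the gas phase stands at 23.4 kcal/mol below the minimum at the reactant end of the path; C5-C4 is 1.67 Å long (bond order 0.96).

The point at 98% of that stretch is not the path's end: its energy stands 14.2 kcal/mol above the minimum at the product end of the path. The step as a whole has a reaction energy of -37.6 kcal/mol in electronic energy between the minima at the two ends of the path at B3LYP-D3(BJ)/def2-SVP in the gas phase. This step's reaction energy is better taken from ωB97M-V/def2-TZVP, which on the same geometries gives -50.1 kcal/mol.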